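`CC[n:5]1[n:9][cH:1][n:2][n:6]1>>CC[N-:5][N+:9]#[CH:1].[N:2]#[N:6]`

`COc1ccc(-[n:5]2[n:9][cH:1][n:2][n:6]2)cc1>>COc1ccc([N-:5][N+:9]#[CH:1])cc1.[N:2]#[N:6]`

The pair shown is made of two reactions of a single class: from left to right as drawn, a loss of dinitrogen from a 2-substituted tetrazole to a nitrile imine each time.

One change separates the two: the group on N5, an ethyl group in the ethyl member and a 4-methoxyphenyl group in the 4-methoxyphenyl member. Left-hand side, each member: one neutral molecule, a five-membered ring of C1, N2, N6, N5 and N9, with one hydrogen on C1. Right-hand side, each member: two molecules. One is dinitrogen, made of N2 and N6. The other is an open chain of C1, N9 and N5 in that order, drawn with a positive charge on N9 and a negative charge on N5. C1-N2 and N5-N6 are gone on the right-hand side, and the ring is open at those two places. C1-N9 and N6-N2 are drawn as triple bonds on the right-hand side, as ring bonds on the left-hand side. The ethyl group is attached to N5 through its methylene carbon, the 4-methoxyphenyl group through a ring carbon, on each side of the reaction. N5 is an end of the broken N5-N6, so the changed group sits on an atom whose bonds change, left and right. The methoxy group stands para to that ring carbon, further off.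

A difference of 1.0 kcal/mol or less is too close to call; above that, the lower reaction energy is the more negative or less positive one; the level B3LYP-D3(BJ)/def2-SVP and the gas phase are common to the four reaction energies; the structures of reactants and products were optimised once, at B3LYP-D3(BJ)/def2-SVP, and their harmonic frequencies come from that level too; either member's reaction energy is a difference between the separate, relaxed molecules of the two sides: right-hand side less left-hand side; in the free energies the temperature is 298.15 K and each molecule is an ideal gas at 1 atm; both reactions split one molecule into two; the entropy gained with the new free motion enters only the free energy, with a minus sign.

The ethyl member's reaction energy in electronic energy amounts to 27.2 kcal/mol, the 4-methoxyphenyl member's to 22.2 kcal/mol; the two differ by 5.0 kcal/mol, with the 4-methoxyphenyl member the lower.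

In free energy the ethyl member shows a reaction energy of 10.6 kcal/mol, the 4-methoxyphenyl member one of 6.0 kcal/mol; the two differ by 4.6 kcal/mol, with the 4-methoxyphenyl member the lower.

On paper, the 4-methoxyphenyl member's reaction forwards and the ethyl member's backwards add up to an exchange, whose energy is the 4-methoxyphenyl member's reaction energy less the ethyl member's.

From electronic energy to free energy, -16.6 kcal/mol is the shift of the ethyl member's reaction energy and -16.2 kcal/mol that of the 4-methoxyphenyl member's; the difference reads -5.0 kcal/mol in electronic energy and -4.6 kcal/mol in free energy and so changes by 0.4 kcal/mol.

For 46 pairs from 46 reactions of the class, the median sizes are 16.2 kcal/mol for the shift of a reaction energy and 0.3 kcal/mol for the change of a difference; in eight pairs out of ten the change stays at 0.9 kcal/mol or less; a lower member is named in electronic energy in 29 pairs; in free energy that member stays lower in 23, gives way in none, and the call is too close in 6; that count includes this pair.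

If a further pair from the class is to be judged, take the difference as it stands in electronic energy and use that value in free energy: eight pairs out of ten stay within 0.9 kcal/mol; of the 29 ranked pairs the ranking survives in 23; the 0.3 kcal/mol of a difference compares with 16.2 kcal/mol for a reaction energy on its own: at least double; the counts compare one setting with the other and give no verdict on the harmonic treatment.

This pair's own difference changes by 0.4 kcal/mol between the two settings, within the rule's 0.9 kcal/mol; and the 4-methoxyphenyl member keeps the lower reaction energy from electronic energy to free energy.

How often such an estimate holds was counted on some computed cases of the class; for further cases it may hold less often.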